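The step as drawn is `[CH2:1]=[S+:5][O-:6].O=C(c1ccco1)[CH:4]=[CH2:9]>>O=C(c1ccco1)[C@@H:4]1[CH2:1][S:5][O:6][CH2:9]1`. As drawn, from left to right, this step is a 1,3-dipolar cycloaddition of a sulfine (a thiocarbonyl oxide) to an alkene. At the reacting atoms of the sulfine there is nothing beyond hydrogen on carbon: C1 is a methylene end, doubly bonded to S5, and S5 carries O6. S5 bears a formal positive charge and O6 a formal negative one. The partner is a vinyl ketone. C9 is its methylene end, C4 carries one hydrogen and the ketone carbonyl carbon, and C4 and C9 share the double bond. That carbonyl carbon in turn bears a furan ring, joined through the ring carbon next to the furan oxygen. The product side holds one molecule, a saturated five-membered ring running C4, C1, S5, O6, C9 and back to C4, with no formal charge on any atom. Two bonds form: C1-C4 joins the methylene end of the sulfine to the carbon bearing the ketone group, and O6-C9 joins the oxygen to the methylene end of the vinyl ketone. C1-S5 drops to a single bond, and C4-C9 drops to a single bond. No atom parts from its partner. In the product C4 is a stereocentre, drawn as one configuration. Electronic energies in the gas phase are used throughout; reaction energies are differences between the separate, relaxed molecules of the two sides; the geometries come from B3LYP-D3(BJ)/def2-SVP and stay the same at both levels. This step's reaction energy reads -43.9 kcal/mol at B3LYP-D3(BJ)/def2-SVP and -26.9 kcal/mol at B3LYP-D3(BJ)/def2-TZVP: a shift of +17.0 kcal/mol. In this class, with 512 steps counted, the median shift is +18.3 kcal/mol, with eight of ten between +17.3 kcal/mol and +19.8 kcal/mol; this step is among those counted and lies under that span. For a further step in this class, add 18.3 kcal/mol to the value at B3LYP-D3(BJ)/def2-SVP, and the result estimates that step's reaction energy at B3LYP-D3(BJ)/def2-TZVP, with a margin of 1.5 kcal/mol (how far that span reaches from its median); the margin is on the shift between the two levels alone, not on how accurate either level is. For this step the rule yields -43.9 kcal/mol plus 18.3 kcal/mol, that is -25.6 kcal/mol, where B3LYP-D3(BJ)/def2-TZVP gives -26.9 kcal/mol; the two values lie 1.3 kcal/mol apart, inside the margin; since the margin is the span's longer side, a step beyond the end nearer the median can still lie inside it.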